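Student: How close can somebody come to this transition state from the drawn structures alone?

Let us begin with what the forecaster could see, and what not. It had the two structures, `C/[CH:8]=[C:6](\C)[C:4](=O)[N:7]=O` and `C[CH:8]([N:7]=O)[C:6](C)=[C:4]=O`, the list of bonds that change, and the method to be used. It had no energy, no length and no bond order from the calculation.

The drawings themselves say this much. In the starting molecule the nitroso nitrogen N7 is bonded to the carbonyl carbon C4. In the product it is bonded to C8, the outer carbon of the alkene. C8-N7 forms and C4-N7 breaks. C6-C8 drops to a single bond. C4-C6 rises to a double bond, so the carbonyl carbon ends up in a ketene. The reacting atoms C4, C6, C8 and N7 form a ring of four atoms at the transition state.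

From this the forecaster reasoned toward a barrier. It pictured a single rearrangement in which the nitrogen lone pair would reach for C8 while the bond to C4 loosens. The forecaster thought that this handover should make the shift easier than a purely sigmatropic migration would be. It also expected the four-centre geometry to demand much bond breaking ahead of bond making, and it expected the barrier to reflect that. The forecaster judged the ketene product to lie above the acyl arrangement in energy. It concluded that the transition state would therefore be late, with the new bond expected to be fairly well formed and the old one expected to be substantially stretched. Its two guessed lengths should be understood from that idea.

Now the geometry. The optimised saddle point has C8-N7 measuring 2.24 Å at the transition state, against C8-N7 measuring 1.51 Å at the product end of the path. The blind forecast of 2.00 Å for C8-N7 at the transition state came out 0.24 Å too short. The departing bond starts from C4-N7 measuring 1.49 Å at the reactant end of the path, and the same structure shows C4-N7 measuring 2.19 Å at the transition state. For this bond, the forecast of 2.05 Å for C4-N7 came out 0.14 Å too short, which counts as a hit.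

Next comes the height of the climb, and a convention is needed for it: energies are given in electronic energy at ωB97M-V/def2-TZVP//B3LYP-D3(BJ)/def2-SVP in the gas phase, unless something else is named, and a barrier is counted from the minimum at the reactant end of the path. The calculation finds a barrier in electronic energy above the minimum at the reactant end of the path at ωB97M-V/def2-TZVP//B3LYP-D3(BJ)/def2-SVP in the gas phase that comes to 41.8 kcal/mol. On that height, the blind forecast of 35.0 kcal/mol for the barrier in electronic energy above the minimum at the reactant end of the path at ωB97M-V/def2-TZVP//B3LYP-D3(BJ)/def2-SVP in the gas phase came out 6.8 kcal/mol too low.

What remains is where on the way from starting molecule to product the saddle point stands. A word on terms: by bond order is meant the Wiberg bond order in the IAO basis, by charge the IAO charge, at B3LYP-D3(BJ)/def2-SVP. For the arriving nitrogen, C8-N7 has made 41% of its change in bond order at the transition state. On the other side of the ring, C4-N7 has made 67% of its change in bond order. Over both, on average the two forming and breaking bonds stand at 54% of their change in bond order. As to the position, the blind forecast that the transition state would be late does not hold: the transition state is central.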